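Which bonds are new and which are altered between the labelled atoms in `C[C:9](C)=[C:1]=O.FC[C:4]#[CH:2]>>C[C:9]1(C)[C:1](=O)[CH:2]=[C:4]1CF`? The ketene `C[C:9](C)=[C:1]=O` carries two methyl groups on C9, and C9 is bonded to C1, the carbon that bears the oxygen. The alkyne `FC[C:4]#[CH:2]` carries a fluoromethyl group on C4 and a hydrogen on C2; its fluorine stands on the methylene carbon attached to C4. The product is `C[C:9]1(C)[C:1](=O)[CH:2]=[C:4]1CF`. The step drawn here, read from left to right, is a [2+2] cycloaddition of a ketene with an alkyne to a cyclobutenone.

The ring of the product has four members, all of them carbon. Two bonds form: C9-C4 joins the carbon with the two methyl groups to the carbon with the fluoromethyl group, and C1-C2 joins the carbonyl carbon to the carbon with the hydrogen. No bond is gone entirely. C9-C1, drawn double in the ketene, drops to a single bond, and C2-C4, drawn triple in the alkyne, is drawn double in the product.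

By reaction energy is meant the difference between the separate, relaxed molecules of the two sides; the energies are electronic, in the gas phase; both levels are run on one set of geometries, from B3LYP-D3(BJ)/def2-SVP. From B3LYP-D3(BJ)/def2-SVP to B3LYP-D3(BJ)/def2-TZVP this step's reaction energy goes from -48.7 kcal/mol to -41.3 kcal/mol, a shift of +7.4 kcal/mol. In this class, with 76 steps counted, the median shift is +7.1 kcal/mol, with eight of ten between +5.9 kcal/mol and +8.0 kcal/mol; among those counted, this step lies inside that span. As to a further step of the class, the reaction energy at B3LYP-D3(BJ)/def2-TZVP is estimated as the one at B3LYP-D3(BJ)/def2-SVP plus 7.1 kcal/mol, usually to within 1.2 kcal/mol, that span's farthest reach from its median; the margin tells how well the one level can stand in for the other in this class, not how accurate either is. Worked on this step, -48.7 kcal/mol plus 7.1 kcal/mol makes -41.6 kcal/mol; the value computed at B3LYP-D3(BJ)/def2-TZVP is -41.3 kcal/mol; 0.3 kcal/mol apart, inside the margin.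

How often such an estimate holds was counted on some computed cases of the class; for further cases it may hold less often.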